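`C[C:8]1=[N+:1]([O-:7])CCC1.C/[CH:9]=[CH:4]/[N+](=O)[O-]`

Both reactions start from the same five-membered ring, `C[C:8]1=[N+:1]([O-:7])CCC1`. C8 carries a methyl group and is double-bonded to N1, which bears a formal positive charge and holds O7, with its formal negative charge. Both partners are alkenes, and in both C9 carries a methyl group. In both reactions two bonds form, C8-C4 and O7-C9. C8-N1 drops to a single bond, and so does C4-C9.

What differs is the group on C4. The nitro member runs as `C[C:8]1=[N+:1]([O-:7])CCC1.C/[CH:9]=[CH:4]/[N+](=O)[O-]>>C[C@:8]12CCC[N:1]1[O:7][C@@H:9](C)[C@@H:4]2[N+](=O)[O-]`, with the partner `C/C=C/[N+](=O)[O-]`. The methyl member runs as `C[C:8]1=[N+:1]([O-:7])CCC1.C/[CH:4]=[CH:9]/C>>C[C@@:8]12CCC[N:1]1[O:7][C@H:9](C)[C@H:4]2C`, with the partner `C/[CH:4]=[CH:9]/C`. C4 gains a bond: the change sits directly on a reacting atom. What does this one exchange do to the barrier? Does its mark at the transition state stay on the bond at C4, or does it reach the bond at C9 as well?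

The barrier comes first. For both reactions, energies are given in electronic energy at ωB97M-V/def2-TZVP//B3LYP-D3(BJ)/def2-SVP in the gas phase and a barrier is counted from the separated molecules, unless something else is named. Where a member can go endo or exo, its exo transition state is the one taken; the endo paths are not compared here. In the calculation, from the methyl member to the nitro member the barrier in electronic energy above the separated molecules at ωB97M-V/def2-TZVP//B3LYP-D3(BJ)/def2-SVP in the gas phase goes down by 13.2 kcal/mol, from 20.0 kcal/mol to 6.8 kcal/mol.

How does the new bond at C4 look at each transition state? C8-C4 at the transition state of the nitro member, 2.31 Å, is longer than that bond at the transition state of the methyl member, 2.20 Å.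

And the bond at C9, the other alkene carbon? O7-C9 at the transition state of the nitro member, 1.82 Å, is shorter than that bond at the transition state of the methyl member, 2.07 Å.

Which bond has come further in each member? For this question, bond orders are Wiberg bond orders in the IAO basis, at B3LYP-D3(BJ)/def2-SVP. At the transition state of the methyl member, C8-C4 and O7-C9 are about equally far along, while O7-C9 is further along than C8-C4 at the transition state of the nitro member.

How much bond change has happened overall? The mean share of their change in bond order that the two forming bonds have made at the transition state of the methyl member, 40%, and that at the transition state of the nitro member, 45%, are about the same.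

How evenly do the two bonds change? The synchronicity at the transition state of the nitro member, 0.73, is smaller than that at the transition state of the methyl member, 0.98.

Where does each saddle point stand on its path? The transition state of the methyl member is early, and the transition state of the nitro member is central.

Where does each step end? The nitro member ends in `C[C@@H]1ON2CCC[C@]2(C)[C@H]1[N+](=O)[O-]` and the methyl member in `C[C@@H]1[C@@H](C)ON2CCC[C@@]12C`. For these two end points, the reaction energy in electronic energy between the separate, relaxed molecules of the two sides at ωB97M-V/def2-TZVP//B3LYP-D3(BJ)/def2-SVP in the gas phase for the methyl member, -30.6 kcal/mol, and that for the nitro member, -31.1 kcal/mol, are about the same.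

Beside the first pair of barriers stands a second: the barrier in electronic energy above the separated molecules at B3LYP-D3(BJ)/def2-SVP in the gas phase for the nitro member, 2.5 kcal/mol, is lower than that for the methyl member, 14.6 kcal/mol.

Does the O7-C9 distance at the transition state go along with the barrier in this pair?

In this pair the lower barrier in electronic energy above the separated molecules at ωB97M-V/def2-TZVP//B3LYP-D3(BJ)/def2-SVP in the gas phase goes with the shorter O7-C9 distance at the transition state.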